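The azide `CS(=O)(=O)[N:8]=[N+:6]=[N-:4]` bears a methanesulfonyl group on N8, with N6 in the middle of the chain and N4 at the open end. The alkyne `C[C:9]#[C:3]c1ccco1` has two different substituents: C9 carries a methyl group, and C3 carries a furyl ring, joined through the ring carbon next to the oxygen. Either end of the azide can meet either end of the triple bond, and two rival paths open.

On path 2, drawn as `CS(=O)(=O)[N:8]=[N+:6]=[N-:4].C[C:9]#[C:3]c1ccco1>>CS(=O)(=O)[n:8]1[n:6][n:4][c:9](C)[c:3]1-c1ccco1`, the bonds N8-C3 and N4-C9 form. On path 1, drawn as `CS(=O)(=O)[N:8]=[N+:6]=[N-:4].C[C:9]#[C:3]c1ccco1>>CS(=O)(=O)[n:8]1[n:6][n:4][c:3](-c2ccco2)[c:9]1C`, the bonds N8-C9 and N4-C3 form. Each path makes two new bonds and closes a five-membered ring of the atoms N8, N6, N4, C3 and C9. The paths differ in where the substituents end up: path 2 places the furyl-bearing C3 beside the sulfonyl-bearing N8, and path 1 places the methyl-bearing C9 there.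

Which pairing of ends should suit the two partners? The forecaster reasoned that the sulfonyl group would make the azide electron-poor, and it reasoned that the filled pi system of the alkyne would supply the electrons. The forecaster thought that the furyl ring would polarize the triple bond and would make C9 the more nucleophilic carbon. The forecaster reasoned that N4 would be the electrophilic end of the azide and would prefer to bond to C9. The forecaster inferred that this matching would point to path 2. The forecaster argued that path 1 would pull the other way by setting the small methyl beside the sulfonyl group. The forecaster judged that the electronic match would outweigh that effect. The forecaster expected that path 2 would have the lower barrier, and it expected that a definite gap would separate the two barriers.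

Unless something else is named, an energy here is an electronic energy at ωB97M-V/def2-TZVP on geometries from B3LYP-D3(BJ)/def2-SVP in the gas phase and a barrier is counted from the separated molecules. On the ordering of the two barriers, the blind forecast that path 2 would have the lower barrier does not hold: the barrier in electronic energy above the separated molecules at ωB97M-V/def2-TZVP//B3LYP-D3(BJ)/def2-SVP in the gas phase on path 1, 19.1 kcal/mol, is lower than that on path 2, 20.4 kcal/mol. The blind forecast of 1.5 kcal/mol for the gap by which path 2 would lie below the other, both barriers taken in electronic energy above the separated molecules at ωB97M-V/def2-TZVP//B3LYP-D3(BJ)/def2-SVP in the gas phase, came out 2.8 kcal/mol too large.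

By bond order is meant the Wiberg bond order in the IAO basis, by charge the IAO charge, at B3LYP-D3(BJ)/def2-SVP. How far have the new bonds come at each transition state? On path 2, N8-C3 has covered 17% of the way to its product bond order at the transition state of path 2, and N4-C9 has covered 27% of the way to its product bond order. The reacting atoms of path 1 form a ring of five atoms at its transition state, and there N8-C9 has covered 18% of the way to its product bond order at the transition state of path 1, and N4-C3 has covered 24% of the way to its product bond order. As for the position of these saddle points along the paths, the transition state is early in both paths.

The two barriers can now be set beside each other. The barrier in electronic energy above the separated molecules at ωB97M-V/def2-TZVP//B3LYP-D3(BJ)/def2-SVP in the gas phase of path 1 lies 1.3 kcal/mol below that of path 2, and path 1 is favoured over path 2, of the paths computed.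

What sets the two transition states apart, as far as the charges can show it? Take the two azide ends, each of which receives a new bond on either path. For the substituted end, the charge on N8 at the transition state of path 2, -0.48 e, and that at the transition state of path 1, -0.49 e, are about the same. For the terminal end, the charge on N4 at the transition state of path 2, -0.13 e, is more negative than that at the transition state of path 1, -0.10 e. Then come the alkyne carbons, where the partners change: C3 meets N8 on path 2 and N4 on path 1. Path 2 shows a charge of -0.02 e on C3 at the transition state of path 2 and a charge of -0.01 e on C9. Path 1 shows a charge of 0.04 e on C9 at the transition state of path 1 and a charge of -0.08 e on C3.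

The charges describe the saddle points alone, and the two products are a separate matter. Turning to those products, the reaction energy in electronic energy between the separate, relaxed molecules of the two sides at ωB97M-V/def2-TZVP//B3LYP-D3(BJ)/def2-SVP in the gas phase on path 2, -63.0 kcal/mol, is higher than that on path 1, -65.7 kcal/mol. A last comparison takes the barriers with the method used for the geometries. The barrier in electronic energy above the separated molecules at B3LYP-D3(BJ)/def2-SVP in the gas phase on path 2, 13.1 kcal/mol, and that on path 1, 13.0 kcal/mol, are about the same.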